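I read the drawing before I read any number. Start at the reactant end of the path, where every bond stands as drawn in the imine `C/[C:9]([CH3:5])=[CH:4]/[CH:8]=[N:6]/c1ccc([N+](=O)[O-])cc1`. C9 carries two methyl groups and a double bond to C4. C4 is joined to C8, and C8 has a double bond to N6. N6 carries the benzene ring with its nitro group. One of the two methyl carbons is C5, and H5 is one of its hydrogens. The whole step, with the same labels on both sides, is `C/[C:9]([CH3:5])=[CH:4]/[CH:8]=[N:6]/c1ccc([N+](=O)[O-])cc1>>C[C:9](=[CH2:5])/[CH:4]=[CH:8]\[NH:6]c1ccc([N+](=O)[O-])cc1`. The step drawn here, read from left to right, is a [1,5] sigmatropic shift of hydrogen from a methyl group, cis to the imine carbon and facing the lone pair of nitrogen, to the nitrogen of a 1-azadiene, giving a dienamine.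

Now compare the two sides atom by atom, the way I would check a mechanism on a scheme. H5 leaves C5 and lands on N6: H5-C5 breaks and H5-N6 forms. That is one bond broken and one bond made. The rest is a shift of the double bonds along the chain. C5-C9 rises to a double bond, and C9-C4 drops to a single bond. C4-C8 rises to a double bond, and C8-N6 drops to a single bond. The second methyl group on C9, the benzene ring and the nitro group keep their bonds as drawn. The product side is the dienamine `[CH2:5]=[C:9](C)/[CH:4]=[CH:8]\[NH:6]c1ccc([N+](=O)[O-])cc1`, with N6 now carrying the former H5 and the ring, and with C5 as a methylene end on C9.

That is the bookkeeping. What the drawing leaves open is where the top of the path lies and how high it stands.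

For the numbers, unless something else is named, an energy here is an electronic energy at B3LYP-D3(BJ)/def2-SVP in the gas phase, and a barrier is counted from the minimum at the reactant end of the path. By bond order is meant the Wiberg bond order in the IAO basis, by charge the IAO charge.

Take H5 and its two bonds, H5-C5 and H5-N6. At 3% of the stretch of the path in which the bonds change the electronic energy at B3LYP-D3(BJ)/def2-SVP in the gas phase is 9.6 kcal/mol above the minimum at the reactant end of the path, with H5-N6 at 1.93 Å (bond order 0.05), H5-C5 at 1.10 Å (0.88).

Where does the transition state lie? The transition state comes at 44% of the stretch of the path in which the bonds change. Judged by how far the bond changes have come at the transition state, 51% on average (under 40% early, over 60% late), the transition state is central; the per cent of the stretch says where it lies on the way, which is another measure.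

How high does the transition state stand? The calculation finds a barrier of 24.7 kcal/mol in electronic energy above the minimum at the reactant end of the path at B3LYP-D3(BJ)/def2-SVP in the gas phase. Beside it stands a barrier of 28.8 kcal/mol in electronic energy above the minimum at the reactant end of the path at ωB97M-V/def2-TZVP//B3LYP-D3(BJ)/def2-SVP in the gas phase. The path has a single stage.

Back to H5 and the same two bonds, H5-C5 and H5-N6. At 73% of the stretch of the path in which the bonds change the electronic energy at B3LYP-D3(BJ)/def2-SVP in the gas phase is 12.8 kcal/mol above the minimum at the reactant end of the path, with H5-N6 at 1.04 Å (bond order 0.78), H5-C5 at 1.78 Å (0.10). The point at 73% of that stretch is not the path's end: its energy stands 12.2 kcal/mol above the minimum at the product end of the path. The step has a reaction energy in electronic energy between the minima at the two ends of the path at B3LYP-D3(BJ)/def2-SVP in the gas phase that comes to 0.6 kcal/mol.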